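Study note, groups at the reacting atoms in `C[CH3:7].[H]/N=[C-:1]\[NH+:5]=[N:6]/C>>[H]/N=[C:1](\[NH:5][NH:6]C)[CH2:7]C`: C1 carries a doubly bonded nitrogen with one hydrogen on it, N6 carries a methyl group, and C7 carries a methyl group plus the hydrogen H7. In this step a carbon-carbon bond forms, a hydrogen-nitrogen bond forms, a carbon-hydrogen bond breaks and a nitrogen-nitrogen double bond becomes a single bond; the steps of its class, steps that start from two molecules, taken from a public data set and computed anew, all share this pattern of bonds between the same elements. In the steps of one class the same bonds change and the same ones share an atom; the members have at most 9 non-hydrogen atoms.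

One molecule is ethane, `C[CH3:7]`, with C7 as the reacting carbon and H7 as one of its three hydrogens. The other molecule, `[H]/N=[C-:1]\[NH+:5]=[N:6]/C`, is an open chain of five heavy atoms: the terminal nitrogen, C1, N5, N6 and the methyl carbon. It bears formal charges, minus on C1 and plus on N5, and N5 also bears one hydrogen. C1 has two neighbours as drawn, both of them nitrogens, and N5 is double bonded to N6. The C7-H7 bond breaks. C7-C1 forms at the charged carbon, N6-H7 forms at the methyl-bearing nitrogen, and N5-N6 drops to a single bond. The two molecules become one, `[H]/N=[C:1](/[CH2:7]C)[NH:5][NH:6]C`: C1 now bears an ethyl group through the new C7-C1 bond, N6 now bears the former H7, and the formal charges are gone.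

The geometries come from B3LYP-D3(BJ)/def2-SVP; the barriers, electronic energies in the gas phase, count from the separated molecules. This step's barrier reads 21.5 kcal/mol at B3LYP-D3(BJ)/def2-SVP and 22.3 kcal/mol at ωB97M-V/def2-TZVP, a move by +0.8 kcal/mol. The 44 steps of its class computed alike show +2.3 kcal/mol in the median for that change, eight of ten between +0.8 kcal/mol and +4.4 kcal/mol: this step lies at the lower edge of that span. For a next step computed alike expect the barrier at ωB97M-V/def2-TZVP within 2.1 kcal/mol of its barrier at B3LYP-D3(BJ)/def2-SVP plus the class's median: the sum lay that near in eight of ten or more of the steps counted. If nothing is added, this step's barrier at B3LYP-D3(BJ)/def2-SVP is 0.8 kcal/mol off the one at ωB97M-V/def2-TZVP; adding the median gives 23.8 kcal/mol and leaves 1.5 kcal/mol: within the allowance; on this step the median added makes the miss larger, not smaller. This step is one of the 44 steps counted.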